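Which bonds have to be made and broken in `CCC[C:9](=[CH2:3])[O:1][B:5](C)C.[CH2:7]=[O:2]>>CCC[C:9]([CH2:3][CH2:7][O:2][B:5](C)C)=[O:1]`? The step drawn here, read from left to right, is an aldol addition of a boron enolate to an aldehyde over a ring of six in which boron passes from the enolate's oxygen to the aldehyde's. Let us go through it molecule by molecule, and you keep the labels in view. What is `[CH2:3]=[C:9](CCC)[O:1][B:5](C)C`? It is the enolate: C9 carries the propyl chain, a double bond to the methylene carbon C3, and O1, and O1 is bonded to B5, a boron with two methyl groups. What is `[CH2:7]=[O:2]`? It is formaldehyde, with C7 as a methylene carbon doubly bonded to O2. On the right you have one molecule, `CCC[C:9](=[O:1])[CH2:3][CH2:7][O:2][B:5](C)C`, a ketone with a boron-oxygen bond at the end of its chain. Which bonds are new there? C3-C7 forms, and it joins the two carbon skeletons; B5-O2 forms as well. Which bond is gone? O1-B5 breaks. And the double bonds of the two reactants? C3-C9 drops to a single bond, O2-C7 drops to a single bond, and C9-O1 rises to a double bond, the carbonyl group of the ketone. Now look at C3 and C7 in the product: each is a methylene carbon, and you find them side by side in the chain between C9 and O2. Only the level of the energy changes: the geometries are those of B3LYP-D3(BJ)/def2-SVP; electronic energies in the gas phase are used throughout; by reaction energy is meant the difference between the separate, relaxed molecules of the two sides. At M06-2X/def2-TZVP this step's reaction energy is -35.4 kcal/mol; at ωB97M-V/def2-TZVP it is -35.7 kcal/mol: a shift of -0.3 kcal/mol. Over 54 counted steps of this class, the shift has its median at -0.7 kcal/mol; -1.0 kcal/mol to -0.2 kcal/mol holds eight of ten; this step is among those counted and lies inside that span. Given a further step of the class, the reaction energy at ωB97M-V/def2-TZVP is estimated as the one at M06-2X/def2-TZVP less 0.7 kcal/mol, with a margin of 0.5 kcal/mol, as far as that span reaches from the median; what the margin covers is the shift's spread among the counted steps, not the error of either level. This step by the rule: -35.4 kcal/mol less 0.7 kcal/mol comes to -36.1 kcal/mol, where ωB97M-V/def2-TZVP gives -35.7 kcal/mol; 0.4 kcal/mol apart, inside the margin.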